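I start with the bonds to make and break in `C1CC1[N+:3](=[CH2:5])[O-:8].C/[CH:4]=[N:9]/C>>C[C@H:4]1[CH2:5][N:3](C2CC2)[O:8][N:9]1C`. C5-C4 forms. O8-N9 forms. C5-N3 drops to a single bond. C4-N9 drops to a single bond.

The step drawn here, read from left to right, is a 1,3-dipolar cycloaddition of a nitrone to an imine. This way round is computed here as a rival to the other one; whether partners of these two kinds take it in an experiment is not said here.

Now I read the structures, one atom at a time. In the nitrone, N3 is bonded to C5 and to O8, and it also carries a cyclopropyl ring of three carbons. N3 bears the formal plus charge. O8 bears the formal minus charge. C5 is a methylene end with two hydrogens. In the imine, C4 carries a methyl group and one hydrogen. N9 carries the other methyl group.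

On the right I count the new ring: N3, C5, C4, N9, O8. That makes five atoms. Three come from the nitrone and two come from the imine. O8 ends up bonded to both N3 and N9. N3 keeps the cyclopropyl ring. C4 and N9 each keep their methyl group. C4 is a stereocentre in the product as drawn. Every atom in that product is formally neutral. The computed path is the exo one.

That settles the drawing. Three things are open to me: the height of the climb, the place of its top, and how far the bonds have come there.

The energies need their terms: unless something else is named, an energy here is an electronic energy at B3LYP-D3(BJ)/def2-SVP in the gas phase, and a barrier is counted from the complex of the two partners. For the bonds, charges are IAO charges and bond orders are Wiberg bond orders in the IAO basis.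

I look at the atoms C5 and C4, then at O8 and N9. 1% into the stretch of the path in which the bonds change, the electronic energy at B3LYP-D3(BJ)/def2-SVP in the gas phase stands at 11.7 kcal/mol above the complex of the two partners; C5-C4 is 2.62 Å long (bond order 0.06), O8-N9 is 2.60 Å long (0.04).

Where does the transition state lie? The transition state comes at 51% of the stretch of the path in which the bonds change.

How high is the barrier? The step faces a barrier of 28.8 kcal/mol in electronic energy above the complex of the two partners at B3LYP-D3(BJ)/def2-SVP in the gas phase. Beside it stands a barrier of 32.6 kcal/mol in electronic energy above the complex of the two partners at ωB97M-V/def2-TZVP//B3LYP-D3(BJ)/def2-SVP in the gas phase.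

How far have the bonds come at that point? Judged by how far the bond changes have come at the transition state, 47% on average (under 40% early, over 60% late), the transition state is central; the per cent of the stretch says where it lies on the way, which is another measure. Along the path the bonds change in one stage.

Next I check C5-C4 and O8-N9 once more. 77% into the stretch of the path in which the bonds change, the electronic energy at B3LYP-D3(BJ)/def2-SVP in the gas phase stands at 23.2 kcal/mol above the complex of the two partners; C5-C4 is 1.62 Å long (bond order 0.87), O8-N9 is 1.91 Å long (0.59).

The point at 77% of that stretch is not the path's end: its energy stands 11.1 kcal/mol above the minimum at the product end of the path. The calculation gives a reaction energy in electronic energy between the minima at the two ends of the path at B3LYP-D3(BJ)/def2-SVP in the gas phase that comes to 12.1 kcal/mol.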